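`C=[C:9]([CH:2]=O)[CH3:7]`

Question: what barrier does this cleavage of one molecule into two have at each of three levels of theory, and by how much do the numbers differ from level to level?

Answer: three groups sit on C9 in the reactant: a methylene end joined by a double bond, the formyl group through C2, and the methyl group C7, which holds H7. The step is drawn as `C=[C:9]([CH:2]=O)[CH3:7]>>C=[C:9]=[CH2:7].O=[CH2:2]`. C9 stands between C7 and C2, so H7 travels from one neighbour of C9 to the other. Reading the two sides against each other, C2-H7 forms, C7-H7 breaks, C9-C2 breaks, and C7-C9 rises to a double bond. C2 leaves with H7 on it in `[CH2:2]=O`, and C9, C7 and the methylene carbon remain in `C=[C:9]=[CH2:7]`. At the saddle point the reacting atoms C2, C9, C7 and H7 form a ring of four atoms.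

The saddle point and the minima on both sides were optimised at B3LYP-D3(BJ)/def2-SVP; B3LYP/def2-SVP and M06-2X/def2-TZVP are single points on those geometries. How high is the barrier at each of these levels? What separates the two ends of the path? And how far apart do the levels stand?

What follows is electronic energy at B3LYP-D3(BJ)/def2-SVP in the gas phase wherever nothing else is named, with each barrier counted from the minimum at the reactant end of the path. The calculation gives the step a barrier in electronic energy above the minimum at the reactant end of the path at B3LYP-D3(BJ)/def2-SVP in the gas phase that comes to 94.0 kcal/mol. Next in line stands a barrier in electronic energy above the minimum at the reactant end of the path at B3LYP/def2-SVP//B3LYP-D3(BJ)/def2-SVP in the gas phase that comes to 94.1 kcal/mol. The remaining single point yields a barrier in electronic energy above the minimum at the reactant end of the path at M06-2X/def2-TZVP//B3LYP-D3(BJ)/def2-SVP in the gas phase that comes to 96.0 kcal/mol.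

Now the two ends of the path, the reactant and the pair of products. Between them lies a reaction energy in electronic energy between the minima at the two ends of the path at B3LYP-D3(BJ)/def2-SVP in the gas phase that comes to 43.5 kcal/mol. The next entry is a reaction energy in electronic energy between the minima at the two ends of the path at B3LYP/def2-SVP//B3LYP-D3(BJ)/def2-SVP in the gas phase that comes to 42.5 kcal/mol. Closing this row comes a reaction energy in electronic energy between the minima at the two ends of the path at M06-2X/def2-TZVP//B3LYP-D3(BJ)/def2-SVP in the gas phase that comes to 41.0 kcal/mol.

Now the shifts against the level of the geometry, in the same order of levels. At B3LYP-D3(BJ)/def2-SVP, in electronic energy, the D3(BJ) dispersion term moves the barrier, counted from the minimum at the reactant end of the path, by 0.1 kcal/mol, which counts as about the same. Set against B3LYP-D3(BJ)/def2-SVP, M06-2X/def2-TZVP//B3LYP-D3(BJ)/def2-SVP raises the barrier, counted from the minimum at the reactant end of the path, by 2.0 kcal/mol, both in electronic energy in the gas phase.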